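`CO[C:4]1=[C:5](O[Si](C)(C)C)[CH2:3][C:2](=O)[O:8][CH2:7]1>>CO[C:4]([C:5](O[Si](C)(C)C)=[CH2:3])=[CH2:7].O=[C:2]=[O:8]`

`CO[C:4]1=[C:5](C2CCC2)[CH2:3][C:2](=O)[O:8][CH2:7]1>>CO[C:4]([C:5](C1CCC1)=[CH2:3])=[CH2:7].O=[C:2]=[O:8]`

Read from left to right, both reactions drawn here are of one class: each is a retro-hetero-Diels-Alder loss of carbon dioxide from a 3,6-dihydro-2-pyranone to a diene.

One group separates the two starting materials: the trimethylsiloxy member carries a trimethylsiloxy group on C5, and the cyclobutyl member carries a cyclobutyl ring there, attached through one of its carbons. The rest of the drawing is identical. Each molecule is a six-membered cyclic ester, with the ring running C2, C3, C5, C4, C7, O8. C2 is the carbonyl carbon, bonded to O8 and to the methylene C3. C7 is a second methylene, between O8 and C4. C4 bears a methoxy group and is double-bonded to C5.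

In both reactions, two bonds break, C3-C2 and C7-O8, and the ring falls apart at those two places. O8-C2 rises to a double bond. C3-C5 rises to a double bond, C4-C7 rises to a double bond, and C5-C4 drops to a single bond. The changed group therefore sits on an atom that breaks neither drawn bond but changes its bonding to both ring neighbours, and C5 stands next to C3, one end of a breaking bond. The products are carbon dioxide, made of C2 with its two oxygens, and a diene with methylene ends at C3 and C7, the methoxy group on C4 and the changed group on C5.

The barriers are told in electronic energy, in the gas phase; a barrier means, for both members, the height above the reactant at its lowest located minimum; at 1.0 kcal/mol or less a gap counts as too close to call; one set of geometries, from B3LYP-D3(BJ)/def2-SVP, serves both levels.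

The trimethylsiloxy member comes to a barrier of 38.7 kcal/mol at M06-2X/def2-TZVP, the cyclobutyl member to one of 44.9 kcal/mol: the two lie 6.2 kcal/mol apart, and the trimethylsiloxy member has the lower barrier.

At ωB97M-V/def2-TZVP, the trimethylsiloxy member has a barrier of 36.6 kcal/mol and the cyclobutyl member one of 43.3 kcal/mol: the trimethylsiloxy member has the lower one, by 6.7 kcal/mol.

Set against M06-2X/def2-TZVP, ωB97M-V/def2-TZVP moves the trimethylsiloxy member's barrier by -2.1 kcal/mol and the cyclobutyl member's by -1.6 kcal/mol; the gap between the two, counted as the cyclobutyl member's barrier less the trimethylsiloxy member's, changes from +6.2 kcal/mol to +6.7 kcal/mol, by 0.5 kcal/mol.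

Among 387 counted pairs that 306 reactions of the class form, by size, the median move is 1.5 kcal/mol for a barrier and 0.2 kcal/mol for a gap, and eight gaps of ten move by 0.4 kcal/mol or less; among the 255 pairs with a called gap at M06-2X/def2-TZVP the order is the same at ωB97M-V/def2-TZVP for 243, the other way round for none and too close to call for 12; this pair is one of those counted.

For a further pair of this class, take the gap at M06-2X/def2-TZVP as the estimate of the gap at ωB97M-V/def2-TZVP, usually to within 0.4 kcal/mol; a barrier by itself moves by 1.5 kcal/mol in the median, at least twice as far as a gap (0.2 kcal/mol); how true either level is lies outside these numbers.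

This pair's own move of the gap, 0.5 kcal/mol, lies beyond the 0.4 kcal/mol of eight in ten; and the order stands: the lower barrier is the trimethylsiloxy member's at M06-2X/def2-TZVP and at ωB97M-V/def2-TZVP.

How often such an estimate holds was counted on some computed cases of the class; for further cases it may hold less often.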